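The groups beside the reacting atoms can be read straight from the drawn reaction: `O=C1CC[N+:8](=[CH2:6])[N-:2]1.C/[CH:7]=[CH:9]/[N+](=O)[O-]>>C[C@@H:7]1[CH2:6][N:8]2CCC(=O)[N:2]2[C@H:9]1[N+](=O)[O-]`. The molecule `[CH2:6]=[N+:8]1CCC(=O)[N-:2]1` contains a ring of five atoms. Within that ring, N2 carries the negative charge and stands next to the carbonyl carbon, while N8 carries the positive charge and holds the methylene end C6 by a double bond. In `C/[CH:7]=[CH:9]/[N+](=O)[O-]`, C7 bears a methyl group, C9 bears the nitro group, and a double bond joins these two carbons. The step drawn here, read from left to right, is a 1,3-dipolar cycloaddition of an azomethine imine to an alkene.

C6-C7 forms as a new bond and N2-C9 forms as a new bond, while C6-N8 drops to a single bond and C7-C9 drops to a single bond. The methylene end joins the carbon bearing the methyl group, and the negatively charged nitrogen joins the carbon bearing the nitro group, giving `C[C@@H]1CN2CCC(=O)N2[C@H]1[N+](=O)[O-]`. The transition state treated here has the endo shape, with nitro as the reference group.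

What, then, is the barrier at this saddle point? Does one number answer that, or does the answer depend on the kind of energy quoted and on the point from which the count begins? How far apart do the possible values lie?

Here the level is ωB97M-V/def2-TZVP//B3LYP-D3(BJ)/def2-SVP in the gas phase, energies are told in electronic energy and a barrier is measured from the separated molecules, save where something else is named. The bare electronic energy is the natural beginning, and the calculation gives the saddle point a barrier that comes to 6.6 kcal/mol in electronic energy above the separated molecules at ωB97M-V/def2-TZVP//B3LYP-D3(BJ)/def2-SVP in the gas phase. Zero-point energy is the next term to enter, bringing a barrier that comes to 8.4 kcal/mol in electronic energy with zero-point energy above the separated molecules at ωB97M-V/def2-TZVP//B3LYP-D3(BJ)/def2-SVP in the gas phase. Enthalpy comes next, with a barrier that comes to 7.6 kcal/mol in enthalpy above the separated molecules at ωB97M-V/def2-TZVP//B3LYP-D3(BJ)/def2-SVP in the gas phase. The move to free energy brings a barrier that comes to 22.4 kcal/mol in free energy (harmonic, 1 atm) above the separated molecules at ωB97M-V/def2-TZVP//B3LYP-D3(BJ)/def2-SVP in the gas phase. Treating the low modes after Grimme gives a barrier that comes to 22.6 kcal/mol in free energy (low modes after Grimme, 1 atm) above the separated molecules at ωB97M-V/def2-TZVP//B3LYP-D3(BJ)/def2-SVP in the gas phase.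

One further choice concerns the standard state. For a dissolved species, the standard state of a free energy is the solute at unit molar concentration. With that state, the harmonic treatment yields a barrier that comes to 20.5 kcal/mol in free energy (harmonic, 1 M) above the separated molecules at ωB97M-V/def2-TZVP//B3LYP-D3(BJ)/def2-SVP in the gas phase, and the treatment after Grimme yields a barrier that comes to 20.7 kcal/mol in free energy (low modes after Grimme, 1 M) above the separated molecules at ωB97M-V/def2-TZVP//B3LYP-D3(BJ)/def2-SVP in the gas phase.

So far every count has begun at the separated molecules. From where else can it begin? The two partners also form a complex at the reactant end of the path, and this minimum offers a second zero. Counted from there, the saddle point has a barrier that comes to 14.9 kcal/mol in electronic energy above the complex of the two partners at ωB97M-V/def2-TZVP//B3LYP-D3(BJ)/def2-SVP in the gas phase. The harmonic free energy from the same complex comes out as a barrier that comes to 18.2 kcal/mol in free energy (harmonic, 1 atm) above the complex of the two partners at ωB97M-V/def2-TZVP//B3LYP-D3(BJ)/def2-SVP in the gas phase. Counted from the complex of the two partners the barrier in electronic energy at B3LYP-D3(BJ)/def2-SVP in the gas phase is 11.5 kcal/mol higher than counted from the separated molecules. The depth of the complex is no sharp number here: in a double-zeta basis close partners borrow each other's basis functions, and that lowers both the complex and the transition state by a few kcal/mol against the separated molecules.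

The path has a reaction energy that comes to -26.3 kcal/mol in electronic energy between the minima at the two ends of the path at B3LYP-D3(BJ)/def2-SVP in the gas phase. The step has a reaction energy that comes to -32.2 kcal/mol in electronic energy between the minima at the two ends of the path at ωB97M-V/def2-TZVP//B3LYP-D3(BJ)/def2-SVP in the gas phase.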